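`COCc1cccc([C:4]#[N+:3][S-:5])c1.Br[C:2]#[CH:1]`

The bonds to make, C4-C2 and S5-C1, and the bonds that give up order, C4-N3 and C2-C1, can be read straight off `COCc1cccc([C:4]#[N+:3][S-:5])c1.Br[C:2]#[CH:1]>>COCc1cccc(-[c:4]2[n:3][s:5][cH:1][c:2]2Br)c1`. As drawn, from left to right, this step is a 1,3-dipolar cycloaddition of a nitrile sulfide to an alkyne.

The nitrile sulfide is `COCc1cccc([C:4]#[N+:3][S-:5])c1`. Its reacting end is three atoms in a row: C4, N3 and S5. C4 is triple-bonded to N3, N3 carries the formal plus charge, and S5, at the end of the chain, carries the formal minus charge. C4 also bears a benzene ring, and that ring has a methoxymethyl group in the meta position. The partner is `[CH:1]#[C:2]Br`, bromoacetylene, an alkyne of two carbons. Its triple bond is C2-C1: C2 carries the bromine and C1 carries the hydrogen.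

The two molecules pair up as drawn, with the bromine end of the alkyne going to the carbon end of the nitrile sulfide. C4-C2 is a new bond, S5-C1 is a new bond, and each of the two joins one molecule to the other. The drawn structures show no bond breaking. C4-N3 and C2-C1 are triple bonds on the left and ring bonds on the right. New in the product, `COCc1cccc(-[c:4]2[n:3][s:5][cH:1][c:2]2Br)c1`, is an isothiazole ring of five atoms, C4, N3, S5, C1 and C2, and the formal charges are gone. In that ring C4 bears the benzene ring, C2 bears the bromine and C1 bears the hydrogen.

Barriers from the separated molecules, in electronic energy, in the gas phase, on geometries optimised at B3LYP-D3(BJ)/def2-SVP. This step's barrier reads 16.4 kcal/mol at B3LYP/def2-SVP and 7.2 kcal/mol at B3LYP-D3(BJ)/def2-SVP, a move by -9.2 kcal/mol. Among the 298 steps of its class computed alike the median move is -8.1 kcal/mol; between -10.0 kcal/mol and -6.1 kcal/mol lie eight of ten: this step lies inside that span. What to allow for on a next step of this class computed alike: 2.0 kcal/mol around the barrier at B3LYP/def2-SVP with the class's median added, as in eight of ten or more of these steps. Held against this step: the sum, 8.3 kcal/mol, lies 1.1 kcal/mol from the barrier at B3LYP-D3(BJ)/def2-SVP, 7.2 kcal/mol: inside the allowance.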